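How close can someone get to the barrier and the transition state of this reaction from the drawing alone?

Let us follow one forecaster through it. It could see the two structures, the bonds that change, the level and the medium, but it could see no number from the calculation. The reaction it saw is `CS/[CH:2]=[CH:3]/[CH:7]=[CH2:1].c1cncc(C[CH:6]=[O:5])c1>>CS[C@H:2]1[CH:3]=[CH:7][CH2:1][C@H:6](Cc2cccnc2)[O:5]1`. The step drawn here, read from left to right, is a hetero-Diels-Alder reaction of a diene with a heterodienophile. Partner A is `[CH2:1]=[CH:7]/[CH:3]=[CH:2]/SC`, which bears C1, C2, C3 and C7, and partner B is `[O:5]=[CH:6]Cc1cccnc1`, which bears O5 and C6.

Read the drawing with the labels in hand. Two bonds form, C1-C6 and C2-O5, and they close a ring of six atoms that contains O5. C2 carries the methylthio group, and C6 carries the pyridylmethyl group. In the same drawing C7-C3 rises to a double bond, C3-C2 and C1-C7 drop to single bonds, and C6-O5 drops to a single bond.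

The forecaster reasoned that the methylthio group would push electron density through the diene toward C1. It reasoned that C1 would then attack the carbonyl carbon C6 first. The forecaster expected positive character to gather at C2 as that bond grew. The forecaster reasoned that sulfur could stabilise this character and that the oxygen could lag. The forecaster concluded that C2-O5 should be the longer of the two forming bonds at the transition state. The forecaster judged an aldehyde carbonyl to be a poor partner without a Lewis acid. The cost of distorting both partners and the entropic penalty of joining two molecules should then set the free-energy barrier. Averaged over both forming bonds, the transition state should be central.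

Start with the carbon-carbon contact. The product end of the path has a C1-C6 distance of 1.54 Å at the product end of the path, and the optimised saddle point has a C1-C6 distance of 1.92 Å at the transition state. The forecast of 2.05 Å for C1-C6 was 0.13 Å too long, which counts as a hit.

The oxygen side comes next. Here the product end of the path has a C2-O5 distance of 1.42 Å at the product end of the path, and the computed structure has a C2-O5 distance of 2.26 Å at the transition state. The forecast of 2.35 Å for C2-O5 was 0.09 Å too long, which counts as a hit.

Now the energy of the climb. The setting, unless another is named: free energy (low modes after Grimme, 1 M), PBE0-D3(BJ)/def2-TZVP//B3LYP-D3(BJ)/def2-SVP, the gas phase, with a barrier measured from the separated molecules. Over the whole step the calculation arrives at a reaction energy of -14.6 kcal/mol in free energy (low modes after Grimme, 1 M) between the separate, relaxed molecules of the two sides at PBE0-D3(BJ)/def2-TZVP//B3LYP-D3(BJ)/def2-SVP in the gas phase. The electronic climb splits into the distortion of each partner and the interaction between them. The 23.7 kcal/mol of electronic energy to distort partner A, the 18.7 kcal/mol of electronic energy to distort partner B and the electronic interaction energy of -30.9 kcal/mol between them add up to the barrier of 11.5 kcal/mol in electronic energy above the separated molecules at B3LYP-D3(BJ)/def2-SVP in the gas phase. The climb itself is a 29.6 kcal/mol barrier in free energy (low modes after Grimme, 1 M) above the separated molecules at PBE0-D3(BJ)/def2-TZVP//B3LYP-D3(BJ)/def2-SVP in the gas phase. The blind forecast of 31.0 kcal/mol for the barrier in free energy (low modes after Grimme, 1 M) above the separated molecules at PBE0-D3(BJ)/def2-TZVP//B3LYP-D3(BJ)/def2-SVP in the gas phase was 1.4 kcal/mol too high, which counts as a hit.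

One question remains, and it concerns the look of the transition state. Charges are IAO charges and bond orders are Wiberg bond orders in the IAO basis, at B3LYP-D3(BJ)/def2-SVP. At the saddle point, partner A has given up 0.30 e of charge at the transition state, and partner B has taken up 0.30 e of charge at the transition state. The carbonyl oxygen shows a charge of -0.38 e on O5 at the reactant end of the path and a charge of -0.52 e on O5 at the transition state.

How far have the bonds come at the saddle point? The two new bonds stand at C1-C6 with a bond order of 0.54 and C2-O5 with a bond order of 0.22. The diene skeleton shows C7-C3 with a bond order of 1.45, C1-C7 with a bond order of 1.35 and C3-C2 with a bond order of 1.42. The carbonyl shows C6-O5 with a bond order of 1.43. C1-C6 has covered 54% of the way to its product bond order, and C2-O5 has covered 23% of the way to its product bond order. The two forming bonds have made 39% of their change in bond order on average. The blind forecast that the transition state would be central does not hold: the transition state is early.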